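I draw `C[NH:8][C:4](=[O:6])/[CH:2]=[CH:12]/O>>C[NH:8][CH:12](O)[CH:2]=[C:4]=[O:6]` and call it the first reaction. I draw `C[C:13]#[C:7]O.C=[C:11]=[O:10]>>C=[C:11]1[O:10][C:7](O)=[C:13]1C` and call it the second reaction. How do the barriers of the nitrogen shift inside one amide and of the ring closure between a hydroxy alkyne and a ketene stand against each other, in electronic energy and in free energy?

I take the first reaction atom by atom. The starting molecule is an amide. N8 carries a methyl group and one hydrogen, and it is bonded to the carbonyl carbon C4. C4 carries O6 as its carbonyl oxygen. C4 is also bonded to C2. C2 is double-bonded to C12. C12 carries a hydroxyl group and one hydrogen, which gives the molecule an enol end. Now I read the arrow. The nitrogen moves. N8 leaves C4 and lands on C12. C12-N8 forms. N8-C4 breaks. One bond forms and one bond breaks. The methyl group and the hydrogen on N8 travel with it. C12-C2 drops to a single bond. C2-C4 rises to a double bond. C4-O6 is drawn double on both sides of the arrow, and I leave it at that.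

What is there at the end that was absent at the start? A ketene end: C2 double-bonded to C4, and C4 double-bonded to O6. The amide is gone. C12 is now a saturated carbon with four single bonds: to N8, to the hydroxyl oxygen, to C2 and to its hydrogen. The hydroxyl group remains on C12 throughout. Neither side of this arrow has a drawn ring. At the transition state, though, four of the five labelled atoms form a ring. N8, C4, C2 and C12 are those four, and C4-O6 is the changing bond outside the ring.

On to the second reaction. Two molecules stand left of the arrow. One is a hydroxy alkyne: a methyl group on C13, C13 triple-bonded to C7, and a hydroxyl group on C7. The other is ketene itself: a methylene end double-bonded to C11, and C11 double-bonded to O10. The arrow joins them at two points. C13-C11 forms. C7-O10 forms. Two bonds form and none breaks. C11-O10 drops to a single bond. C7-C13 drops to a double bond.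

The end of this arrow is one molecule with a ring of four atoms. I walk round it: C11, O10, C7, C13, and back to C11. O10 is now the ring oxygen, bonded to both C11 and C7. C7 keeps its hydroxyl group. C13 keeps its methyl group. C11 keeps its methylene end, which now stands outside the ring on a double bond. At the transition state the reacting atoms form a ring of four atoms.

Now I lay the two drawings next to each other. They share no molecule. Each has a hydroxyl group on a carbon of a multiple bond at the start. Each ends in a single molecule. Each passes through a ring of four atoms at its transition state. The ketene unit turns up at opposite ends of the two arrows: the first reaction makes one, the second reaction uses one up. The second reaction ends in a ring, and the first reaction ends in an open chain. One reaction makes one new bond and loses one, the other makes two new bonds and loses none. Nitrogen appears in the first reaction alone.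

I count what stands left of each arrow, and two molecules go into the second reaction, one into the first reaction; in neither is a hydrogen among the atoms whose bonds form or break. The drawings differ in other ways too, and I have named several of them.

I leave the drawings here and take up the calculation on both.

The first reaction's barriers are counted from the minimum at the reactant end of the path, the second's from the separated molecules; all stand at ωB97M-V/def2-TZVP on geometries from B3LYP-D3(BJ)/def2-SVP in the gas phase. Temperature 298.15 K; zero-point and thermal terms from a frequency calculation at B3LYP-D3(BJ)/def2-SVP.

From electronic energy to free energy, the first reaction's barrier in kcal/mol reads 43.6 (electronic energy), 42.9 (zero-point energy added), 42.2 (enthalpy), 43.9 (free energy, harmonic, 1 atm), 43.9 (free energy, low modes after Grimme, 1 M).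

For the second reaction, in kcal/mol: 31.6 in electronic energy, 33.3 with zero-point energy, 32.1 as an enthalpy, 45.5 as a free energy (harmonic, 1 atm), 43.1 as a free energy (low modes after Grimme, 1 M).

At 298.15 K a move of the standard state from 1 atm to 1 M takes 1.9 kcal/mol (RT ln 24.46) off a free-energy barrier where two molecules become one saddle point, as in the second reaction; where one species goes in, as in the first reaction, it changes nothing. The low modes' treatment after Grimme moves the first reaction's barrier by about -0.1 and the second's by about -0.5 kcal/mol in the last step, apart from the standard state.

In the calculation, for the amide alone and for the alkyne with the ketene, adding zero-point energy moves the first reaction's barrier by -0.7 and the second reaction's by +1.7 kcal/mol: the first reaction's step is the lower by 2.4 kcal/mol. Back to my question on the nitrogen shift and the ring closure: in electronic energy the first reaction's barrier is the higher by 12.0 kcal/mol; in free energy (low modes after Grimme, 1 M) the two lie within 1.0 kcal/mol of each other: the gap has closed to within that mark.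

Both drawings end in one molecule, an open chain with a ketene end from the first reaction and a ring of four atoms from the second reaction.

Zero-point energy changes the first reaction's barrier less the second's by -2.4, the step to enthalpy by +0.5, the step to free energy by -11.7 and the last step by +2.4 kcal/mol: -11.2 kcal/mol in all, from +12.0 kcal/mol in electronic energy to +0.8 kcal/mol in free energy (low modes after Grimme, 1 M); a plus raises the first reaction's barrier against the second's. The largest of the four parts is that of the step to free energy; the step to free energy and the last step pull against each other.

Turning to the amide that gives up its nitrogen and the ketene that meets the alkyne, going from enthalpy to free energy (harmonic, 1 atm) moves the second reaction's barrier by +13.4 and the first reaction's by +1.7 kcal/mol: the second reaction's step is the higher by 11.7 kcal/mol.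

One molecule, the amide, goes in, and it is still one structure at its saddle point. The first reaction: translation 0.0, rotation +0.1, vibrations +1.6 kcal/mol: together the step of +1.7 kcal/mol from enthalpy to free energy (harmonic, 1 atm). Two molecules go into the ring closure, and at their saddle point they are one structure. The second reaction's step from enthalpy to free energy (harmonic, 1 atm), +13.4 kcal/mol, by its parts: +10.6 from translation, +4.1 from rotation, -1.3 kcal/mol from vibrations. Side by side, for the shift and the closure, of the two steps from enthalpy to free energy, the motion of whole molecules (translation and rotation) gives +14.7 in the second reaction and +0.1 kcal/mol in the first reaction: in the second reaction the vibrations give back a part of what the lost motion costs.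

My pair puts a single molecule beside two molecules, and as in 100 of 100 pairs of this kind, the reaction from two molecules has the higher step from enthalpy to free energy. Two molecules that move and turn freely become one structure at the saddle point; motions of whole molecules become vibrations, entropy is lost, and at 298.15 K that loss raises the free-energy barrier.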